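Let us take this case in the order in which a mind meets it. What could the forecaster see? The drawn reactant `C[C:7]([O:6][C@@H:9](c1ccccn1)[CH:5]=[CH2:2])=[CH2:4]`, the drawn product `C[C:7](=[O:6])[CH2:4][CH2:2]/[CH:5]=[CH:9]/c1ccccn1`, the list of bonds that change, the boat shape of the path in question, and the level and medium of the energy asked for. What could it not see? Any number of the calculation.

Read the structures yourself before we go on. O6 joins two carbon fragments. On one side stands C7, which carries a methyl group and a double bond to the methylene end C4. On the other side stands C9, which carries the pyridine ring and the vinyl group made of C5 and C2. In the product C4-C2 is a new bond and O6-C9 is lost. C7-O6 rises to a double bond, and C9-C5 rises to a double bond next to the pyridine ring. C4-C7 drops to a single bond, and C5-C2 drops to a single bond as well. The reacting atoms C4, C7, O6, C9, C5 and C2 close a ring of six atoms at the transition state.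

How did the forecaster get from there to its guesses? The forecaster reasoned that the pyridine ring on C9 should stabilise whatever positive or radical-like character develops there as the bond to oxygen loosens. It reasoned that the conjugation waiting in the product should push the same way. The breaking of O6-C9 was therefore expected to run further than the making of C4-C2, with both distances stretched. The forecaster judged that the transition state would nevertheless be central. For the barrier, the forecaster pictured an unsubstituted chair rearrangement as its starting point. It thought that the methyl group and the ring on C9 would trim that value, and that the boat shape would add back what was trimmed and more.

Now to the calculation, geometry before energy. Where does the breaking bond stand? The optimised path starts with O6-C9 measuring 1.42 Å at the reactant end of the path, and the saddle point has O6-C9 measuring 1.99 Å at the transition state. On this distance, the forecast of 2.05 Å for O6-C9 came out 0.06 Å too long, which counts as a hit. And the bond that forms? In the same structure you find C4-C2 measuring 2.60 Å, on the way to C4-C2 measuring 1.53 Å at the product end of the path. The blind forecast of 2.30 Å for C4-C2 at the transition state came out 0.30 Å too short.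

Is this structure a true saddle point, and what moves in it? It has a single imaginary frequency of 318i cm-1. Within that motion, of the stretching of the two forming and breaking bonds in the imaginary mode, O6-C9 makes up 53%.

Lengths tell you where the atoms are; how far have the bonds themselves come? A word on terms: by bond order is meant the Wiberg bond order in the IAO basis, by charge the IAO charge, at B3LYP-D3(BJ)/def2-SVP. Counted that way, O6-C9 has made 60% of its change in bond order at the transition state, while C4-C2 has made 21% of its change in bond order. The ring atoms beside them show a C7-O6 bond order of 1.35 and a C9-C5 bond order of 1.31. For the pair that forms and breaks, the two forming and breaking bonds have made 41% of their change in bond order on average. As to where on the path the saddle point lies, the blind forecast that the transition state would be central holds: the saddle point is central.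

What remains is the height of the climb. Note the convention once: unless something else is named, an energy here is an electronic energy at ωB97M-V/def2-TZVP on geometries from B3LYP-D3(BJ)/def2-SVP in the gas phase, and a barrier is counted from the reactant at its lowest located minimum. How does the answer depend on the functional? With the geometries kept the same, the barrier in electronic energy above the reactant at its lowest located minimum in the gas phase, always with the saddle point and the minima on both sides as optimised at B3LYP-D3(BJ)/def2-SVP, comes to 25.6 kcal/mol at B3LYP-D3(BJ)/def2-SVP, 26.0 kcal/mol at B3LYP/6-31G(d), 34.2 kcal/mol at M06-2X/6-311+G(d,p), 32.7 kcal/mol at ωB97X-D/def2-TZVP and 33.9 kcal/mol at ωB97M-V/def2-TZVP. Beyond the saddle point the product side lies at a reaction energy of -21.7 kcal/mol in electronic energy between the separate, relaxed molecules of the two sides at ωB97M-V/def2-TZVP//B3LYP-D3(BJ)/def2-SVP in the gas phase. The climb to the saddle point comes out as a 33.9 kcal/mol barrier in electronic energy above the reactant at its lowest located minimum at ωB97M-V/def2-TZVP//B3LYP-D3(BJ)/def2-SVP in the gas phase. Set against it, the blind forecast of 31.0 kcal/mol for the barrier in electronic energy above the reactant at its lowest located minimum at ωB97M-V/def2-TZVP//B3LYP-D3(BJ)/def2-SVP in the gas phase came out 2.9 kcal/mol too low.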